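`N#C[C@@H]1[C@@H](Cl)[C@H:5]2[CH:9]=[CH:7][C@@H:8]1[C:2](=O)[O:4]2>>O=[C:2]=[O:4].N#C[C@@H]1[C@@H](Cl)[CH:5]=[CH:9][CH:7]=[CH:8]1`

`CO[C@@H]1[C@@H](C#N)[C@H:8]2[C:2](=O)[O:4][C@@H:5]1[CH:9]=[CH:7]2>>O=[C:2]=[O:4].CO[C@@H]1[C@@H](C#N)[CH:8]=[CH:7][CH:9]=[CH:5]1`

One class holds both reactions shown: taken from left to right as drawn, either one is a retro-Diels-Alder loss of carbon dioxide from the bicyclic adduct of a 2-pyrone and an alkene.

The single change between the two structures is one group: the chloro member carries a chlorine atom where the methoxy member carries a methoxy group. On the left-hand side of each reaction stands one bicyclic molecule, a six-membered carbon ring whose atoms C8 and C5 are bridged by a two-atom unit: the carbonyl carbon C2, bonded to C8, and the oxygen O4, bonded to C5. Between C8 and C5, C7 and C9 form one path of the ring and carry its double bond; the other path runs through two other carbons, one of which bears the changed group. The right-hand side of each reaction holds two molecules, carbon dioxide and a monocyclic six-membered diene. In both reactions C8-C2 and C5-O4 break, and O4-C2 rises to a double bond in the carbon dioxide. In the ring, C8-C7 and C9-C5 rise to double bonds and C7-C9 drops to a single bond. The chlorine atom of the chloro member and the methoxy group of the methoxy member stand on the carbon bonded to C5, on both sides of the reaction: next to an atom whose bonds change, and on none of those atoms itself.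

Reaction energies are ranked with their signs, the more negative being the lower, and not ranked at 1.0 kcal/mol or less apart; one definition serves both members: right-hand side less left-hand side, taken between the separate, relaxed molecules of the two sides; the four numbers rest on the structures optimised at B3LYP-D3(BJ)/def2-SVP; the reaction energies compared are electronic ones, for the gas phase. At B3LYP/def2-SVP the chloro member shows a reaction energy of -12.2 kcal/mol, the methoxy member one of -9.2 kcal/mol: a difference of 3.0 kcal/mol, and the chloro member lies lower. The chloro member has a reaction energy of -6.5 kcal/mol at B3LYP-D3(BJ)/def2-SVP, the methoxy member one of -3.3 kcal/mol; the chloro member's reaction energy is the lower of the two, by 3.2 kcal/mol. The difference, the methoxy member's reaction energy less the chloro member's, is what a formal exchange would cost or give: the methoxy member's reaction forwards together with the chloro member's backwards. From B3LYP/def2-SVP to B3LYP-D3(BJ)/def2-SVP, +5.7 kcal/mol is the shift of the chloro member's reaction energy and +5.9 kcal/mol that of the methoxy member's; the difference reads +3.0 kcal/mol at B3LYP/def2-SVP and +3.2 kcal/mol at B3LYP-D3(BJ)/def2-SVP and so changes by 0.2 kcal/mol. In this class, where 115 pairs of 117 reactions are counted, one reaction energy shifts by 6.0 kcal/mol and a pair's difference by 0.2 kcal/mol (median sizes); in eight pairs out of ten the difference changes by 0.6 kcal/mol at most; for the 59 pairs that can be ranked at B3LYP/def2-SVP, the ranking at B3LYP-D3(BJ)/def2-SVP is the same in 47, reversed in none and too close to call in 12; the pairs counted for the class include this pair. On a further pair from this class, no correction is applied: the difference at B3LYP/def2-SVP is taken over at B3LYP-D3(BJ)/def2-SVP, and eight times out of ten that misses by 0.6 kcal/mol or less; of the 59 ranked pairs the ranking survives in 47; single reaction energies are shifted at least twice as much, 6.0 kcal/mol against 0.2 kcal/mol in the median; the 0.6 kcal/mol reflects how the differences scatter, not how accurate either level is. This pair's own difference changes by 0.2 kcal/mol between the two settings, within the rule's 0.6 kcal/mol; the ranking is the same both times: the chloro member lies lower at B3LYP/def2-SVP and at B3LYP-D3(BJ)/def2-SVP.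

How often such an estimate holds was counted on some computed cases of the class; for further cases it may hold less often.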